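How high is the barrier of this step? The answer begins with the drawing.

`[Pd+:5]<-1<-2(<-[CH2:4]=[CH:6]2C#N)([c:3]2ccccc2OC[C@H]2CCCN2c2ncnc3ncccc23)<-[P:1](C)(CCC[P:2]1(C)C)C>>[Pd+:5]<-12(<-[c:3]3([CH2:4][C@@H:6]2C#N)c(cccc3)OC[C@@H]2N(CCC2)c2c3c(ncn2)nccc3)<-[P:2](CCC[P:1]1(C)C)(C)C`

The step is an insertion of an alkene into a bond between cationic palladium and an aryl carbon. At the start Pd5 bears bis(dimethylphosphino)propane. A neural network potential named OrbMol v2 gave both energies and geometries.

Take the metal first. P1 and P2 each carry two methyl groups, and a chain of three methylene groups joins them, which completes a six-membered ring with Pd5. Pd5 also carries C3, a carbon of a benzene ring, and the acrylonitrile unit through C4 and C6. C4 is the methylene end of that unit, and C6 bears the nitrile group.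

Now follow the aryl group outward. The ring carbon beside C3 bears an ether oxygen. From this oxygen a methylene group leads to a pyrrolidine ring, and the ring nitrogen is bonded to a pyrimidine ring fused to a pyridine ring. This whole arm stays attached through the step, and its stereocentre in the pyrrolidine ring appears in both drawings. In the end form, C4 links the aryl ring to C6, and C6 sits on Pd5 with its nitrile group. A new stereocentre is marked at C6.

As drawn, C3-C4 forms, Pd5-C4 breaks, C6-C4 drops from a double to a single bond, Pd5-C6 becomes a full single bond and Pd5-C3 loosens.

The drawing leaves several questions open. Which carbon stands opposite which phosphorus atom? On Pd5, C3 lies opposite P2 at the start and C6 opposite P1 at the end, and no rearranged form was computed. How does the alkene lie before the step begins? At the start the alkene already lies near the plane of the other ligands, and the cost of turning it from an upright form is not counted. What becomes of C3 on the metal after the step? At the end C3 still fills a site on Pd5, and the drawing gives this looser hold as an arrow. What charge does the complex bear? The whole is a singly charged cation, computed without a counterion.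

Next come the three points, starting with the atoms that move. At the outset C3-C4 is 2.68 Å, at the top 2.07 Å, at the finish 1.53 Å. Pd5-C3 is 2.07 Å at the outset and 2.14 Å at the top. Pd5-C4 measures 2.35 Å at the top, against 2.37 Å at the outset and 2.68 Å at the finish. C6-C4 goes from 1.36 Å through 1.42 Å at the top to 1.53 Å. At the top Pd5-C6 is 2.15 Å, at the finish 2.08 Å.

The phosphorus atoms come next. At the top Pd5-P2 comes to 2.32 Å; it is 2.39 Å at the outset and 2.25 Å at the finish; Pd5-P1 runs from 2.27 Å at the outset to 2.30 Å at the top and to 2.35 Å at the finish.

OrbMol v2 was fitted to ωB97M-V/def2-TZVPD, and a small network trained at this level on like steps corrected the electronic energies. The angle P2-Pd5-P1 is 92° at the outset, 92° at the top and 94° at the finish. The zero is the starting minimum, with gas-phase electronic energy.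

The opening question has its answer in a saddle point 5.9 kcal/mol above the start. The barrier is that of a single initial conformer. The end lies 20.9 kcal/mol below the start.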